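How do the two reactions below compare, from the electronic barrier through to the free energy? The first reaction is drawn as `C/[CH:14]=[C:7](/C)[NH:3][CH:8](N)[CH3:13]>>C[CH:14](/[C:7](C)=[NH+:3]/[CH-:8]N)[CH3:13]`, and the second reaction as `C[C@H:9]([C:6]#[N:1])[CH2:10][CH2:2]O>>C[CH:9]=[C:6]=[N:1][C@@H:2](O)[CH3:10]`.

The answer starts with the first reaction and what goes into it. The reactant is one neutral open-chain molecule of six carbons and two nitrogens, and its middle is N3, a nitrogen that carries one hydrogen and two carbon neighbours. On one side of N3 stands C7, which bears a methyl group and a double bond to C14, and C14 bears a methyl group of its own and one hydrogen. On the other side of N3 stands C8, a carbon with one hydrogen, an amino group and the methyl carbon C13. C8 holds two nitrogens, and the alkene begins two bonds away from it, at C7. What must change can be read from the two ends of the arrow. C13 leaves C8 and ends up on C14: C13-C14 is the new bond, and C8-C13 breaks. C7-C14 drops to a single bond, and the alkene is gone. The drawn double bond now stands on the other side of C7, towards N3, and N3 carries a formal positive charge. C8 carries a formal negative charge beside its amino group and its one hydrogen. The two charges cancel, and the product is neutral overall, with one charge on each of two neighbouring atoms. C14 now holds two methyl groups and a hydrogen, an isopropyl group on C7, a branch absent from the reactant. Every hydrogen stays on the atom that holds it at the start, and the one thing that travels is the methyl carbon C13.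

Each barrier is counted from the minimum at the reactant end of the path; all stand at ωB97M-V/def2-TZVP on geometries from B3LYP-D3(BJ)/def2-SVP in the gas phase. Temperature 298.15 K; zero-point and thermal terms from a frequency calculation at B3LYP-D3(BJ)/def2-SVP. For the first reaction, in kcal/mol: 96.2 in electronic energy, 92.3 with zero-point energy, 92.6 as an enthalpy, 92.7 as a free energy (harmonic, 1 atm), 92.3 as a free energy (low modes after Grimme, 1 M).

The second reaction starts from a neutral open chain of five carbons, one nitrogen and one oxygen. At one end stands a hydroxyl group on C2, a methylene carbon that holds H2 and one other hydrogen. C2 is bonded to the methylene carbon C10, and C10 to C9. C9 is a stereocentre, with a methyl group, one hydrogen and the cyano group, whose carbon is C6 and whose nitrogen is N1. The cyano group is drawn with a triple bond between C6 and N1, and N1 has no other neighbour. Two bonds form and two break. C9-C10 breaks, and the chain comes apart at the carbon next to the cyano group. C2-N1 forms, and the carbon that bore the hydroxyl group now sits on the nitrogen of the old cyano group. C2-H2 breaks and C10-H2 forms: H2 passes from C2 to C10, and C10 ends as a methyl group on C2. C6-N1 goes from a triple bond to a double bond, and C9-C6 rises to a double bond. The product holds a chain of two cumulated double bonds, from C9 through C6 to N1, with a methyl group and one hydrogen left on C9. N1 is bonded on to C2, which now bears the hydroxyl group, a methyl group and one hydrogen. The stereocentre at C9 is gone, and C2 is a new stereocentre. No charge appears anywhere in the product. At the transition state the reacting atoms form a ring of six atoms.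

The barrier of the second reaction, kind by kind, in kcal/mol: 99.3 (electronic energy), 93.6 (with zero-point energy), 93.8 (enthalpy), 93.9 (free energy, harmonic, 1 atm), 93.6 (free energy, low modes after Grimme, 1 M).

Laid side by side, in the second reaction a hydrogen is among the atoms whose bonds form or break, in the first reaction none is; both start from one molecule and end as one; the two are paired because their electronic barriers lie within 5.0 kcal/mol, their heavy atoms within three, they share no molecule and are not of one class. Each drawing carries a carbon from one site to another across a short chain. In the first reaction the carbon that travels ends on another carbon, with a nitrogen and a carbon standing between its old site and its new one. In the second reaction the two-carbon unit with the hydroxyl group ends on nitrogen, and a hydrogen shifts within that unit. The first reaction starts with an alkene and two nitrogens, the second with a hydroxyl group and a cyano group. Both products hold a carbon-nitrogen double bond. The first product carries two formal charges, and the second product is drawn with neutral atoms throughout.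

A move of the standard state from 1 atm to 1 M changes neither free-energy barrier: one species goes in and one saddle point comes out in each reaction. The low modes' treatment after Grimme moves the first reaction's barrier by -0.4 and the second's by -0.3 kcal/mol in the last step, apart from the standard state.

In electronic energy the second reaction's barrier is the higher by 3.1 kcal/mol, in free energy (low modes after Grimme, 1 M) by 1.3 kcal/mol: the gap has shrunk by 1.8 kcal/mol. Zero-point energy gives +1.8, the step to enthalpy +0.1, the step to free energy 0.0 and the last step -0.1 kcal/mol to the first reaction's barrier less the second's: in sum +1.8 kcal/mol, from -3.1 kcal/mol in electronic energy to -1.3 kcal/mol in free energy (low modes after Grimme, 1 M); a plus raises the first reaction's barrier against the second's. The largest of the four parts is that of zero-point energy; that step leads in 74 of every 100 pairs of this kind (a hydrogen at the changing bonds in one reaction alone; both from one molecule to one) drawn as this one is, computed alike, in which one step leads at all. With zero-point energy the second reaction's barrier changes by -5.7 and the first reaction's by -3.9 kcal/mol: the lower step, by 1.8 kcal/mol, is the second reaction's.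

The bond C2-H2 sits on the carbon bearing the hydroxyl group in the second reaction, at the chain end opposite the cyano group. In the calculation, above 2,500 cm-1 the first reaction has fourteen modes in the reactant and fourteen at the saddle point, the second nine and eight; in both the first count equals the number of bonds to hydrogen atoms; in the second reaction one bond to hydrogen breaks, C2-H2, and one such mode is missing at the saddle point; in the first reaction none breaks and none is missing. Sorted into the stretches of bonds to hydrogen and everything else, of the two zero-point steps the modes above 2,500 cm-1 give +0.4 in the first reaction and -3.9 kcal/mol in the second, 4.3 kcal/mol apart, the lower in the second reaction; all other modes together give -4.3 in the first and -1.8 kcal/mol in the second. For the two reactions as drawn, the zero-point step is the lower where a hydrogen is among the atoms whose bonds form or break, as in 79 of 100 pairs of this kind; here every pair of the kind is counted, whichever step leads, and only the two zero-point steps are compared. The modes above 2,500 cm-1 are the stretches of the bonds to hydrogen; in the second reaction the hydrogen whose bond breaks has no such stretch at the saddle point, and that stretch's zero-point energy comes off the barrier; of the 4.3 kcal/mol that the modes above 2,500 cm-1 put between the two zero-point steps, all other modes together take back 2.5 kcal/mol.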